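The reaction `CC(=O)c1ccc([C:2](=[CH2:8])[CH2:7][Se@@:6](C)=[O:1])cc1>>CC(=O)c1ccc([C:2]([CH2:8][O:1][Se:6]C)=[CH2:7])cc1` requires one new bond, C8-O1, and the loss of one bond, C7-Se6. As drawn, from left to right, this step is a [2,3]-sigmatropic rearrangement of an allylic sulfoxide or selenoxide (the Mislow-Evans type). The reactant is a selenoxide: Se6 carries the doubly bonded oxygen O1, a methyl group and the methylene carbon C7, and the drawing gives Se6 a defined configuration. C7 is joined by a single bond to C2, and C2 is joined by a double bond to the terminal methylene carbon C8, so the selenium stands on an allylic carbon. The third substituent on C2 is a benzene ring that bears an acetyl group in the para position, and C2 carries no hydrogen. The product is an isomer of the reactant, an allylic selenenate ester. In it C8 is a methylene carbon bonded to O1 and C2, O1 links C8 to Se6, and Se6 has the methyl group as its second neighbour. Se6-O1 drops to a single bond. C8-C2 drops to a single bond as well, and C2-C7 rises to a double bond, with C7 as the terminal methylene carbon of the product. The product as drawn has no stereocentre. At the transition state the reacting atoms O1, Se6, C7, C2 and C8 form a ring of five atoms. The energies are electronic, in the gas phase; the geometries come from B3LYP-D3(BJ)/def2-SVP and stay the same at both levels; each reaction energy is taken between the reactant and the product, each at its lowest located minimum. This step's reaction energy reads -17.8 kcal/mol at B3LYP-D3(BJ)/def2-SVP and -10.7 kcal/mol at B3LYP-D3(BJ)/def2-TZVP: a shift of +7.1 kcal/mol. Within the class, over 139 counted steps, the median shift is +11.6 kcal/mol and eight of ten fall between +6.5 kcal/mol and +13.0 kcal/mol; this step is among those counted and lies inside that span. For a further step of this class, add 11.6 kcal/mol to its reaction energy at B3LYP-D3(BJ)/def2-SVP to estimate the one at B3LYP-D3(BJ)/def2-TZVP; the margin is 5.1 kcal/mol (how far the span above reaches from its median); that margin is on the change of level alone. This step by the rule: -17.8 kcal/mol plus 11.6 kcal/mol comes to -6.2 kcal/mol; the value computed at B3LYP-D3(BJ)/def2-TZVP is -10.7 kcal/mol; the difference, 4.5 kcal/mol, is inside the margin.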